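Seeing `C[C@@H:8]1[CH:4]=[C:1](C2CC2)[CH2:3][C:6](=O)[O:2]1>>C/[CH:8]=[CH:4]\[C:1](C1CC1)=[CH2:3].O=[C:6]=[O:2]` the forecaster thought of a lactone ring that should shed carbon dioxide. The step drawn here, read from left to right, is a retro-hetero-Diels-Alder loss of carbon dioxide from a 3,6-dihydro-2-pyranone to a diene. The ring is six-membered, and counting round it gives O2, C6, C3, C1, C4 and C8. A methyl group stands on C8 and a cyclopropyl group on C1. C4 and C1 share the ring double bond, and C3 is a methylene bonded to C1 and to the carbonyl carbon C6. The bonds that break are C3-C6 and C8-O2. Drawn on the right of the arrow are a diene that keeps the cyclopropyl group on C1, and carbon dioxide.

The forecaster reasoned that the two breaking bonds were unequal. Stretching C8-O2 should build allylic, partly cationic character at C8, and the methyl group and the neighbouring double bond should stabilize that character. The methylene end at C3 should gain much less from stretching of C3-C6. The forecaster reasoned that carbon dioxide was a very poor dienophile, and that the extrusion would not be strongly downhill. It concluded that the transition state should be late. It pictured both bonds well stretched and expected C8-O2 to be the longer of the two. The forecaster guessed a value for the barrier, and it thought the cyclopropyl group would lower that barrier slightly through added conjugation.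

The calculation's answer begins with the optimised structure, which carries a single imaginary frequency of 407i cm-1. The ring bonds that break can then be taken one at a time. The computed path starts with C3-C6 at 1.52 Å at the reactant end of the path and arrives at C3-C6 at 1.71 Å at the transition state. The forecast of 2.05 Å for C3-C6 is 0.34 Å longer than the calculated value. The carbon-oxygen bond goes from C8-O2 at 1.44 Å at the reactant end of the path to C8-O2 at 2.31 Å at the transition state. The forecast of 2.25 Å for C8-O2 is 0.06 Å shorter than the calculated value and counts as a hit.

Bond orders are Wiberg bond orders in the IAO basis and charges are IAO charges, at B3LYP-D3(BJ)/def2-SVP. The next question is how far each breaking bond has travelled. The calculation has C3-C6 with a bond order of 0.68 at the transition state and C8-O2 with a bond order of 0.21. C3-C6 has covered 29% of the way to its product bond order, and C8-O2 has covered 76% of the way to its product bond order. The two breaking bonds have made 53% of their change in bond order on average. The blind forecast that the transition state would be late does not hold: the saddle point is central.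

The sequence along the path is a separate matter. Along the path C8-O2 changes before C3-C6, and along the path the bonds change in one stage. The imaginary mode speaks to the same pair of bonds: C8-O2 makes up 62% of the stretching of the two breaking bonds in the imaginary mode.

The remaining bonds of the ring come next. The four carbons of the diene carry C3-C1 with a bond order of 1.20 at the transition state, C4-C8 with a bond order of 1.49 and C1-C4 with a bond order of 1.38. The departing fragment has O2-C6 with a bond order of 1.51. On its atoms the calculation places -0.34 e on O2 at the reactant end of the path and then -0.48 e on O2 at the transition state. Its carbon goes from 0.52 e on C6 at the reactant end of the path to 0.53 e on C6 at the transition state.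

The energies of the step remain. Unless something else is named, an energy here is an electronic energy with zero-point energy at ωB97X-D/def2-TZVP on geometries from B3LYP-D3(BJ)/def2-SVP in the gas phase, and a barrier is counted from the minimum at the reactant end of the path. The overall balance is a reaction energy of -0.9 kcal/mol in electronic energy with zero-point energy between the minima at the two ends of the path at ωB97X-D/def2-TZVP//B3LYP-D3(BJ)/def2-SVP in the gas phase. The climb comes out as a barrier in electronic energy with zero-point energy above the minimum at the reactant end of the path at ωB97X-D/def2-TZVP//B3LYP-D3(BJ)/def2-SVP in the gas phase that comes to 41.1 kcal/mol. The blind forecast of 37.0 kcal/mol for the barrier in electronic energy with zero-point energy above the minimum at the reactant end of the path at ωB97X-D/def2-TZVP//B3LYP-D3(BJ)/def2-SVP in the gas phase lies 4.1 kcal/mol under the calculated value.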